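Look at what sits on the reacting atoms before you think about anything else. The diene is `CO[C:2](=[CH2:9])/[CH:6]=[CH:7]/OC(C)=O` and the alkyne is `O=[N+]([O-])[C:3]#[C:8]C(F)(F)F`. Take the diene: C2 carries a methoxy group, C7 at one terminus carries an acetoxy group, and C9 at the other terminus is a bare methylene end. Between C2 and C7 stands C6, which carries only hydrogen. The two alkyne carbons carry different groups: C3 has a nitro group and C8 has a trifluoromethyl group.

So what can happen? The termini C9 and C7 must each bond to one alkyne carbon, and you can pair them in two ways. On path 2, two bonds form, C9-C8 and C7-C3, and you arrive at `CO[C:2]1=[CH:6][C@@H:7](OC(C)=O)[C:3]([N+](=O)[O-])=[C:8](C(F)(F)F)[CH2:9]1`. On path 1, two bonds form, C9-C3 and C7-C8, and you arrive at `CO[C:2]1=[CH:6][C@H:7](OC(C)=O)[C:8](C(F)(F)F)=[C:3]([N+](=O)[O-])[CH2:9]1`. Either way you draw a six-membered ring, with the nitro and trifluoromethyl groups on neighbouring ring carbons. What separates the two products is the group next to the carbon bearing the acetoxy group: the nitro group on path 2, the trifluoromethyl group on path 1. Around the ring, the same changes are drawn on both paths: C2-C6 rises to a double bond, C9-C2 drops to a single bond and C6-C7 drops to a single bond. The triple bond between C3 and C8 ends up as a double bond.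

Which pairing should you bet on from the drawing alone? The forecaster reasoned that the methoxy and acetoxy groups would both push electron density onto C9. It reasoned that C9 would be the nucleophilic end of the diene. The forecaster argued that the nitro group would be a far stronger conjugating acceptor than the trifluoromethyl group. It reasoned that C8 would be the electrophilic carbon, and that negative charge from a bond to C8 would spread onto the nitro group. In the forecaster's view, path 2 would pair C9 with C8 as a matched arrangement. The forecaster thought that path 1 would reverse the polarity and would leave the negative charge on the trifluoromethyl carbon. The forecaster expected that path 2 would have the lower barrier. It also expected a clear gap between the two barriers.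

Energies are given in electronic energy at ωB97M-V/def2-TZVP//B3LYP-D3(BJ)/def2-SVP in the gas phase and a barrier is counted from the separated molecules, unless something else is named. On the ordering of the two paths, the blind forecast that path 2 would have the lower barrier holds: the barrier in electronic energy above the separated molecules at ωB97M-V/def2-TZVP//B3LYP-D3(BJ)/def2-SVP in the gas phase on path 1, 5.9 kcal/mol, is higher than that on path 2, 3.3 kcal/mol. As for the size of the gap, the blind forecast of 3.5 kcal/mol for the gap by which path 2 would lie below the other, both barriers taken in electronic energy above the separated molecules at ωB97M-V/def2-TZVP//B3LYP-D3(BJ)/def2-SVP in the gas phase, came out 0.9 kcal/mol too large, which counts as a hit. In the calculation the barrier in electronic energy above the separated molecules at ωB97M-V/def2-TZVP//B3LYP-D3(BJ)/def2-SVP in the gas phase of path 1 lies 2.6 kcal/mol above that of path 2, and path 2 is favoured over path 1, of the paths computed.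

Now walk each path to its saddle point. On both paths the reacting atoms form a ring of six atoms at that point. One convention for what comes next: by bond order is meant the Wiberg bond order in the IAO basis, by charge the IAO charge, at B3LYP-D3(BJ)/def2-SVP. Begin with path 2, where the saddle point shows C9-C8 at 2.27 Å and C7-C3 at 2.99 Å at the transition state of path 2. Put in terms of progress, at the transition state of path 2, C7-C3 is less advanced than C9-C8. Turn to path 1, where the optimised structure has C9-C3 at 2.17 Å and C7-C8 at 2.73 Å at the transition state of path 1. There too you can ask about progress: at the transition state of path 1, C7-C8 is less advanced than C9-C3.

Where on the way from the separated molecules to the ring do these saddle points sit? The transition state is early in both paths. And what of the two diene termini at those points? The two paths are about the same in the charge on C9 and the charge on C7, all at the transition state.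

What about the far end of each path, the two rings themselves? The reaction energy in electronic energy between the separate, relaxed molecules of the two sides at ωB97M-V/def2-TZVP//B3LYP-D3(BJ)/def2-SVP in the gas phase on path 2, -85.9 kcal/mol, and that on path 1, -85.5 kcal/mol, are about the same.

How far do the barriers hang on the method? The barrier in electronic energy above the separated molecules at B3LYP-D3(BJ)/def2-SVP in the gas phase on path 2, -5.7 kcal/mol, is lower than that on path 1, -1.6 kcal/mol.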